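Start with the groups on the reacting carbons. The diene `CS(=O)(=O)[C:5]([CH:1]=[CH2:8])=[CH2:7]` carries a methylsulfonyl group on C5, one of its two inner carbons; the other inner carbon, C1, bears only hydrogen, and both ends, C8 and C7, are plain methylene carbons. The alkene `NC(=O)[CH:3]=[CH2:9]` has a primary amide group on C3, and C9 is its unsubstituted methylene end. The product `CS(=O)(=O)[C:5]1=[CH:1][CH2:8][C@H:3](C(N)=O)[CH2:9][CH2:7]1` is a cyclohexene with the sulfonyl group on the ring double bond and the amide on a saturated ring carbon.

Reading the two sides against each other, two bonds form: C8-C3 is a new bond and C7-C9 is a new bond. C8-C1 drops to a single bond, C5-C7 drops to a single bond and C3-C9 drops to a single bond, while C1-C5 rises to a double bond. The substituted alkene carbon C3 therefore joins C8, the diene end remote from the sulfonyl carbon, and C9 joins C7, the end attached to C5. At the saddle point the reacting atoms form a ring of six atoms, with the diene s-cis and the approach endo. That saddle point and the minima on both sides of it were optimised at B3LYP-D3(BJ)/def2-SVP; each other level is a single point on those structures.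

What does a chemist planning this cycloaddition want from the calculation? How high is the barrier, and how does the figure differ among the levels? A convention is needed before any energy is quoted: unless something else is named, an energy here is an electronic energy at B3LYP-D3(BJ)/def2-SVP in the gas phase, and a barrier is counted from the separated molecules.

With the convention set, the barrier in electronic energy above the separated molecules in the gas phase, always with the saddle point and the minima on both sides as optimised at B3LYP-D3(BJ)/def2-SVP, comes to 5.3 kcal/mol at B3LYP-D3(BJ)/def2-SVP, 5.3 kcal/mol at B3LYP-D3(BJ)/6-31G(d), 10.3 kcal/mol at M06-2X/6-311+G(d,p), 7.1 kcal/mol at PBE0-D3(BJ)/def2-TZVP, 9.9 kcal/mol at ωB97X-D/def2-SVP and 13.6 kcal/mol at ωB97X-D/def2-TZVP.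

Next, how much energy does ring closure release? At the geometry's own level the calculation finds a -50.4 kcal/mol reaction energy in electronic energy between the separate, relaxed molecules of the two sides at B3LYP-D3(BJ)/def2-SVP in the gas phase. The other basis set with the same functional gives a -50.6 kcal/mol reaction energy in electronic energy between the separate, relaxed molecules of the two sides at B3LYP-D3(BJ)/6-31G(d)//B3LYP-D3(BJ)/def2-SVP in the gas phase. Then comes a -51.2 kcal/mol reaction energy in electronic energy between the separate, relaxed molecules of the two sides at M06-2X/6-311+G(d,p)//B3LYP-D3(BJ)/def2-SVP in the gas phase. After it stands a -55.6 kcal/mol reaction energy in electronic energy between the separate, relaxed molecules of the two sides at PBE0-D3(BJ)/def2-TZVP//B3LYP-D3(BJ)/def2-SVP in the gas phase. The last functional appears with two basis sets, giving a -58.3 kcal/mol reaction energy in electronic energy between the separate, relaxed molecules of the two sides at ωB97X-D/def2-SVP//B3LYP-D3(BJ)/def2-SVP in the gas phase and a -51.9 kcal/mol reaction energy in electronic energy between the separate, relaxed molecules of the two sides at ωB97X-D/def2-TZVP//B3LYP-D3(BJ)/def2-SVP in the gas phase.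

Now the barrier shifts against the geometry's own level, in the same order. To begin, going from B3LYP-D3(BJ)/def2-SVP to B3LYP-D3(BJ)/6-31G(d)//B3LYP-D3(BJ)/def2-SVP, in electronic energy in the gas phase, moves the barrier, counted from the separated molecules, by 0.0 kcal/mol, which counts as about the same. Next, going from B3LYP-D3(BJ)/def2-SVP to M06-2X/6-311+G(d,p)//B3LYP-D3(BJ)/def2-SVP, in electronic energy in the gas phase, raises the barrier, counted from the separated molecules, by 4.9 kcal/mol. Then, going from B3LYP-D3(BJ)/def2-SVP to PBE0-D3(BJ)/def2-TZVP//B3LYP-D3(BJ)/def2-SVP, in electronic energy in the gas phase, raises the barrier, counted from the separated molecules, by 1.8 kcal/mol. For the remaining pair, going from B3LYP-D3(BJ)/def2-SVP to ωB97X-D/def2-SVP//B3LYP-D3(BJ)/def2-SVP, in electronic energy in the gas phase, raises the barrier, counted from the separated molecules, by 4.6 kcal/mol. Finally, going from B3LYP-D3(BJ)/def2-SVP to ωB97X-D/def2-TZVP//B3LYP-D3(BJ)/def2-SVP, in electronic energy in the gas phase, raises the barrier, counted from the separated molecules, by 8.3 kcal/mol.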